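`[Pd+:4](<-[OH:2][B-:3](O)([c:5]1sccc1)O)(<-[P:1](C(C)(C)C)(C(C)(C)C)C)[c:6]1c(C(C)(N2C(C(c3ccccc3)=C(C)C2)=O)C)ncc(c1)C(F)(F)F`

Pd4 first. P1 of a phosphine, O2 of a borate and C6 of a pyridine ring sit on it. I draw the step: `[Pd+:4](<-[OH:2][B-:3](O)([c:5]1sccc1)O)(<-[P:1](C(C)(C)C)(C(C)(C)C)C)[c:6]1c(C(C)(N2C(C(c3ccccc3)=C(C)C2)=O)C)ncc(c1)C(F)(F)F>>[Pd:4](<-[OH:2][B:3](O)O)([c:5]1sccc1)(<-[P:1](C(C)(C)C)(C)C(C)(C)C)[c:6]1c(ncc(C(F)(F)F)c1)C(C)(N1CC(=C(c2ccccc2)C1=O)C)C`. The phosphine is di-tert-butylmethylphosphine, bound through P1. The pyridine ring carries a trifluoromethyl group. On the ring carbon next to C6, a carbon with methyl groups holds the nitrogen of a ring amide. That amide ring bears phenyl and methyl groups on its double bond. B3 carries O2, hydroxyl groups and C5 of a thienyl ring. Pd4 bears a plus charge and B3 a minus charge. In the end form, Pd4 carries P1, O2, C5 and C6, and both charges are gone. The step is the transmetalation of an aryl boronate to palladium. Pd4-C5 forms and C5-B3 breaks. A neural network potential named OrbMol v2 produced the energies and structures.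

The forecaster read the start as a cationic, square-like palladium with the borate tethered through O2, a preorganised contact ion pair that needed little reorganisation. The forecaster judged the barrier low, since the ring through Pd4, O2, B3 and C5 was already formed, thienyl was a good migrating group and the cationic metal was strongly electrophilic. The forecaster weighed against this the strain from the bulky phosphine and the ortho-substituted pyridyl group, along with the strong donor opposite C5. The forecaster took the step as clearly downhill, as charge separation collapsed into a neutral diorganopalladium, a strong metal-carbon bond replaced a weakened boron-carbon bond and boron gained planar conjugation with its oxygens. Part of that gain was held back, the forecaster reasoned, as the boric acid stayed only weakly attached through O2, opposite the strongly donating C6. The forecaster placed the saddle point early to central, with C5 sliding from a loose contact towards a true sigma bond while C5-B3 stretched and B3 turned trigonal.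

Now I open the calculation. The potential aims to copy ωB97M-V in def2-TZVPD. I start with the geometry. Only this step of the coupling was computed, starting from the bound boronate. C5 already touches Pd4 at the start, though the drawing shows no bond between the two. I follow that contact along the path. Pd4-C5 is 2.41 Å in the first minimum, 2.19 Å at the transition state and 2.04 Å in the second minimum. The guess for the forming bond at the saddle point, 2.20 Å, turned out 0.01 Å too long. Next I follow C5 as it leaves. In the first minimum C5-B3 is 1.65 Å, at the transition state 1.91 Å. The guess for the breaking bond at the transition state, 1.85 Å, turned out 0.06 Å too short. I keep reading the table of distances. Pd4-O2 is 2.13 Å in the first minimum and 2.15 Å at the saddle point. B3-O2 is 1.54 Å in the first minimum, 1.49 Å at the saddle point and 1.41 Å in the second minimum. I turn to the shape at the centre of the borate. At the transition state the sum of the three oxygen-boron-oxygen angles at B3 comes to 338°; it is 330° in the first minimum and 360° in the second minimum. One metal contact remains. Pd4-P1 stands at 2.35 Å in the transition structure, against 2.30 Å in the first minimum and 2.43 Å in the second minimum. I picture the saddle from above the metal. Around Pd4, C5 faces P1 and O2 faces C6 in the transition state.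

Energy last. Barriers start from the starting form, as gas-phase electronic energy. I read an 8.0 kcal/mol barrier. The barrier comes from a single initial conformer. The guess for the barrier, 10.0 kcal/mol, proved 2.0 kcal/mol too high. Counted from the start, the final form is 6.3 kcal/mol lower. I also note 14.3 kcal/mol for the reverse step. For end minus start the guess stood at -16.0 kcal/mol, 9.7 kcal/mol too low.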